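`c1ccc(/[CH:1]=[CH:2]/[CH:11]=[CH:3]\[CH:7]=[CH:8]/[CH3:4])cc1`

C1 carries the phenyl ring and one hydrogen, and it opens a chain of three double bonds joined by single bonds. At the other end of that chain, C8 carries C4, a methyl carbon, and H4 is one of the three hydrogens on C4. The reaction as drawn is `c1ccc(/[CH:1]=[CH:2]/[CH:11]=[CH:3]\[CH:7]=[CH:8]/[CH3:4])cc1>>c1ccc([CH2:1]/[CH:2]=[CH:11]\[CH:3]=[CH:7]/[CH:8]=[CH2:4])cc1`.

The step drawn here, read from left to right, is a [1,7]-sigmatropic hydrogen shift.

Which bonds change? The C4-H4 bond breaks and the C1-H4 bond forms. C4-C8, C7-C3 and C11-C2 each rise to a double bond. C8-C7, C3-C11 and C2-C1 each drop to a single bond.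

What should this cost? From the structures one would expect the step to run uphill. The forecaster reasoned that the phenyl ring would lose its conjugation with the triene. It reasoned that a methyl-substituted double bond would give way to a terminal one at a further cost. For the barrier, the forecaster reasoned that curling the chain would be the main expense. It reasoned that partial loss of conjugation during the transfer would add to that expense. An uphill step should also push the barrier up.

How high is the climb? Energies are given in electronic energy at ωB97M-V/def2-TZVP//B3LYP-D3(BJ)/def2-SVP in the gas phase and a barrier is counted from the reactant at its lowest located minimum, unless something else is named. From the reactant the calculation arrives at a 29.8 kcal/mol barrier in electronic energy above the reactant at its lowest located minimum at ωB97M-V/def2-TZVP//B3LYP-D3(BJ)/def2-SVP in the gas phase. The blind forecast of 24.0 kcal/mol for the barrier in electronic energy above the reactant at its lowest located minimum at ωB97M-V/def2-TZVP//B3LYP-D3(BJ)/def2-SVP in the gas phase lies 5.8 kcal/mol under the calculated value.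

From where is the climb counted? The path has a starting point of its own. Counted from there, the same saddle point stands at a 24.7 kcal/mol barrier in electronic energy above the minimum at the reactant end of the path at ωB97M-V/def2-TZVP//B3LYP-D3(BJ)/def2-SVP in the gas phase.

What do other levels make of this saddle point? On the geometries optimised at B3LYP-D3(BJ)/def2-SVP, the saddle point's and those of the minima on both sides, the barrier in electronic energy above the reactant at its lowest located minimum in the gas phase comes to 25.9 kcal/mol at B3LYP-D3(BJ)/def2-SVP, 30.6 kcal/mol at B3LYP/6-31G(d), 29.3 kcal/mol at M06-2X/def2-TZVP and 29.8 kcal/mol at ωB97M-V/def2-TZVP. Two shifts put these figures against the level of the geometry. With B3LYP-D3(BJ)/def2-SVP as the reference, B3LYP/6-31G(d)//B3LYP-D3(BJ)/def2-SVP gives a barrier, counted from the reactant at its lowest located minimum, that is 4.7 kcal/mol higher, in electronic energy in the gas phase. With B3LYP-D3(BJ)/def2-SVP as the reference, M06-2X/def2-TZVP//B3LYP-D3(BJ)/def2-SVP gives a barrier, counted from the reactant at its lowest located minimum, that is 3.4 kcal/mol higher, in electronic energy in the gas phase.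

Where does the step lead? The blind forecast of 6.0 kcal/mol for the reaction energy in electronic energy between the reactant and the product, each at its lowest located minimum at ωB97M-V/def2-TZVP//B3LYP-D3(BJ)/def2-SVP in the gas phase lies 1.2 kcal/mol over the calculated value and counts as a hit. The calculation reports a 4.8 kcal/mol reaction energy in electronic energy between the reactant and the product, each at its lowest located minimum at ωB97M-V/def2-TZVP//B3LYP-D3(BJ)/def2-SVP in the gas phase. The path has a 5.1 kcal/mol reaction energy in electronic energy between the minima at the two ends of the path at ωB97M-V/def2-TZVP//B3LYP-D3(BJ)/def2-SVP in the gas phase. It also carries a 7.9 kcal/mol reaction energy in electronic energy between the minima at the two ends of the path at B3LYP-D3(BJ)/def2-SVP in the gas phase.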